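`[Pd+:3]<-1(<-[P:1](c2ccccc2)(c2ccccc2)CC[P:2]1(c1ccccc1)c1ccccc1)[CH2:6][CH2:4]c1cc2sc(nc2nc1)N1CCC(CC1)N1CCCCC1`

Next to Pd3 sit P1, P2 and C6, and your question, what happens in this step, starts with those atoms. Here is the step you asked about: `[Pd+:3]<-1(<-[P:1](c2ccccc2)(c2ccccc2)CC[P:2]1(c1ccccc1)c1ccccc1)[CH2:6][CH2:4]c1cc2sc(nc2nc1)N1CCC(CC1)N1CCCCC1>>[PdH+:3]<-1<-2(<-[P:1](c3ccccc3)(c3ccccc3)CC[P:2]2(c2ccccc2)c2ccccc2)<-[CH2:6]=[CH:4]1c1cnc2nc(N3CCC(N4CCCCC4)CC3)sc2c1`

What happens here is a beta-hydride elimination at cationic palladium. P1 and P2 are joined through an ethane bridge, and with Pd3 they form a five-membered ring. At the start Pd3 holds bis(diphenylphosphino)ethane. The energies and structures come from a neural network potential, OrbMol v2.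

Now walk out along the chain, away from the metal. C6 carries two hydrogens and leads to C4. C4 carries H4, a second hydrogen, and a pyridine ring fused to a thiazole. The thiazole is joined to the nitrogen of a piperidine, and the carbon opposite that nitrogen holds a second piperidine, again through its nitrogen. That tail has no labels, and our attention stays on the atoms that do. As drawn, Pd3-H4 forms, and C4-H4 breaks; C4 joins Pd3 as part of the bound alkene.

What does the drawing leave open? Does anything touch the metal at the start beyond the atoms we listed? Though it is not drawn, at the start H4 and C4 are already held by Pd3, an agostic contact. The drawing marks Pd3 with a positive sign, but what does the whole carry, and does any partner ion balance it? The complex is a cation with one charge, computed without a counterion. How do the groups lie around the metal? On Pd3, C6 lies opposite P1 at the start and the former H4 opposite P2 at the end; forms with the ligands rearranged were left out.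

Now read the shape at the three points, beginning with the hydrogen. At the start C4-H4 is 1.17 Å, at the saddle point 1.63 Å. At the transition state Pd3-H4 is 1.60 Å, at the end 1.57 Å. Turn next to the carbons of the chain. Pd3-C4 goes from 2.31 Å at the start to 2.24 Å at the transition state. Pd3-C6 goes from 2.04 Å through 2.14 Å in the transition state to 2.33 Å. C6-C4 runs from 1.50 Å through 1.42 Å at the saddle point to 1.37 Å. Finish the shape with the phosphorus atoms on either side of the metal. Pd3-P1 stands at 2.29 Å at the saddle point, against 2.35 Å at the start and 2.24 Å at the end. At the saddle point Pd3-P2 stands at 2.31 Å; it is 2.24 Å at the start and 2.36 Å at the end.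

That leaves the energies, and the numbers need a word of background first. OrbMol v2 approximates ωB97M-V/def2-TZVPD; a small network trained at that level on similar steps corrected the electronic energies. Keep the scale for those numbers in mind as you read them. The scale is gas-phase electronic energy, from the starting minimum. The step crosses a 2.6 kcal/mol barrier. The path was followed from a single starting conformer. Counted from the start, the final form is 4.5 kcal/mol lower. In one direction, forward or back, the barrier lies near the method's error. Electronic energies hold no zero-point energy, and a hydrogen moves in this step.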